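`Fc1ccccc1[C:5]#[N+:1][S-:2].C[C:6]#[C:3]C(F)(F)F>>C[c:6]1[c:5](-c2ccccc2F)[n:1][s:2][c:3]1C(F)(F)F`

`Fc1ccccc1[C:5]#[N+:1][S-:2].C[C:6]#[C:3]CO>>C[c:6]1[c:5](-c2ccccc2F)[n:1][s:2][c:3]1CO`

As drawn, from left to right, either reaction is a 1,3-dipolar cycloaddition of a nitrile sulfide to an alkyne.

A single group separates the two reactions: alkyne carbon C3 bears a trifluoromethyl group in the trifluoromethyl member and a hydroxymethyl group in the hydroxymethyl member. The nitrile sulfide is one and the same molecule in both. Its C5 carries a phenyl ring with a fluorine on the ring carbon neighbouring the point of attachment, and C5 is triple-bonded to N1. N1 bears a formal positive charge and is bonded to S2, which bears a formal negative charge. In each alkyne, C6 bears a methyl group and is triple-bonded to C3.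

Two bonds form in both members, C5-C6 and S2-C3, so the changed group sits directly on an atom that gains a bond. As drawn, no bond is broken outright: C5-N1 and C6-C3 each stay in place as bonds of the new ring, though neither stays a triple bond. Each product is an isothiazole, a five-membered ring in which sulfur and nitrogen are bonded to each other. Around this ring run S2, N1, C5, C6 and C3, with the fluorinated phenyl ring on C5, the methyl group on C6 and the changed group on C3.

The geometries come from the gas phase for both media; the kind of energy and the level stay the same throughout: electronic energy, at B3LYP-D3(BJ)/def2-SVP; the zero of both barriers is the separated molecules; which barrier is the lower is said only for gaps over 1.0 kcal/mol. In the gas phase the barrier is 7.2 kcal/mol for the trifluoromethyl member and 8.1 kcal/mol for the hydroxymethyl member: 0.9 kcal/mol apart, and so too close to call. In a conductor-like polarizable continuum model of acetonitrile, the trifluoromethyl member has a barrier of 9.0 kcal/mol and the hydroxymethyl member one of 10.2 kcal/mol; the trifluoromethyl member's is the lower by 1.2 kcal/mol. The change from the gas phase to the conductor-like model of acetonitrile moves the trifluoromethyl member's barrier by +1.8 kcal/mol and the hydroxymethyl member's by +2.1 kcal/mol; with its sign, as the hydroxymethyl member's barrier less the trifluoromethyl member's, the gap reads +0.9 kcal/mol and then +1.2 kcal/mol: a move of 0.3 kcal/mol. Across 312 counted pairs of 247 reactions in this class, a single barrier moves by a median of 2.4 kcal/mol, the gap of a pair by a median of 0.2 kcal/mol, signs left aside; eight of ten gaps keep within 0.6 kcal/mol; where the gap is called in the gas phase, in 99 pairs, the order holds in the conductor-like model of acetonitrile in 75, turns in none and is too close to call in 24; this pair is among those counted. Turning to a further pair of the class, what the gap is in the gas phase serves as the estimate in the conductor-like model of acetonitrile, and 0.6 kcal/mol is what eight of ten keep within; a barrier by itself moves by 2.4 kcal/mol in the median, at least twice as far as a gap (0.2 kcal/mol); these numbers leave aside how near the continuum model comes to the truth. Here the gap moves by 0.3 kcal/mol and so lies within the 0.6 kcal/mol that eight of ten keep; and an order that cannot be called in the gas phase is called in the conductor-like model of acetonitrile: the lower barrier is the trifluoromethyl member's.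

How often such an estimate holds was counted on some computed cases of the class; for further cases it may hold less often.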